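I write the step down and read it: `COC(OC)[CH2:5][OH:4].COC[CH:3]=[O:1]>>COC(OC)[CH:5]=[O:4].COC[CH2:3][OH:1]`. On the left, C5 carries the oxygen O4 and the hydrogen H5, and H4 sits on O4. The carbon next to C5 bears two methoxy groups. In the partner, C3 is double-bonded to O1, and the carbon next to C3 bears one methoxy group.

Now I trace the hydrogens. H5 must pass from C5 to C3. H4 must pass from O4 to O1. So H5-C3 forms, H4-O1 forms, H5-C5 breaks and O4-H4 breaks. C5-O4 rises to a double bond. C3-O1 drops to a single bond. As drawn, from left to right, this step is an uncatalysed transfer of two hydrogens from an alcohol to a carbonyl group.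

I need the saddle point next. It and the minima on both sides were optimised at B3LYP-D3(BJ)/def2-SVP. Every other level I use is a single point on those geometries. Here the level is B3LYP-D3(BJ)/def2-SVP in the gas phase, energies are told in electronic energy and a barrier is measured from the separated molecules, save where something else is named. How high is the saddle point at the geometry's own level? What does each other level give for it? And how far does each number stand from the geometry's own?

I begin at home, where the calculation gives a barrier of 20.2 kcal/mol at B3LYP-D3(BJ)/def2-SVP in the gas phase, in electronic energy, above the separated molecules. I go through the other levels one name at a time. First comes a barrier of 24.7 kcal/mol at B3LYP/def2-SVP//B3LYP-D3(BJ)/def2-SVP in the gas phase, in electronic energy, above the separated molecules. Next I take a barrier of 22.4 kcal/mol at PBE0-D3(BJ)/def2-TZVP//B3LYP-D3(BJ)/def2-SVP in the gas phase, in electronic energy, above the separated molecules. Then comes a barrier of 27.4 kcal/mol at M06-2X/6-31G(d)//B3LYP-D3(BJ)/def2-SVP in the gas phase, in electronic energy, above the separated molecules. Keeping that name and changing the basis set, I get a barrier of 28.8 kcal/mol at M06-2X/6-311+G(d,p)//B3LYP-D3(BJ)/def2-SVP in the gas phase, in electronic energy, above the separated molecules. The final name brings a barrier of 28.2 kcal/mol at ωB97X-D/6-311+G(d,p)//B3LYP-D3(BJ)/def2-SVP in the gas phase, in electronic energy, above the separated molecules.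

The two sides of the step are a separate question. What energy lies between them? I note a 1.3 kcal/mol reaction energy at B3LYP-D3(BJ)/def2-SVP in the gas phase, in electronic energy, between the separate, relaxed molecules of the two sides and a 0.7 kcal/mol reaction energy at B3LYP/def2-SVP//B3LYP-D3(BJ)/def2-SVP in the gas phase, in electronic energy, between the separate, relaxed molecules of the two sides. The next pair is a 1.5 kcal/mol reaction energy at PBE0-D3(BJ)/def2-TZVP//B3LYP-D3(BJ)/def2-SVP in the gas phase, in electronic energy, between the separate, relaxed molecules of the two sides and a 1.2 kcal/mol reaction energy at M06-2X/6-31G(d)//B3LYP-D3(BJ)/def2-SVP in the gas phase, in electronic energy, between the separate, relaxed molecules of the two sides. The list closes with a 1.1 kcal/mol reaction energy at M06-2X/6-311+G(d,p)//B3LYP-D3(BJ)/def2-SVP in the gas phase, in electronic energy, between the separate, relaxed molecules of the two sides and a 1.2 kcal/mol reaction energy at ωB97X-D/6-311+G(d,p)//B3LYP-D3(BJ)/def2-SVP in the gas phase, in electronic energy, between the separate, relaxed molecules of the two sides.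

Back to the barrier, and to the gaps from the geometry's own level, in the same order. I start with the dispersion term. At B3LYP-D3(BJ)/def2-SVP, in electronic energy, the D3(BJ) dispersion term lowers the barrier, counted from the separated molecules, by 4.5 kcal/mol. Now the single points, one by one. Going from B3LYP-D3(BJ)/def2-SVP to PBE0-D3(BJ)/def2-TZVP//B3LYP-D3(BJ)/def2-SVP, in electronic energy in the gas phase, raises the barrier, counted from the separated molecules, by 2.2 kcal/mol. Then, going from B3LYP-D3(BJ)/def2-SVP to M06-2X/6-31G(d)//B3LYP-D3(BJ)/def2-SVP, in electronic energy in the gas phase, raises the barrier, counted from the separated molecules, by 7.2 kcal/mol. With the other basis set, going from B3LYP-D3(BJ)/def2-SVP to M06-2X/6-311+G(d,p)//B3LYP-D3(BJ)/def2-SVP, in electronic energy in the gas phase, raises the barrier, counted from the separated molecules, by 8.6 kcal/mol. I end with the final name: going from B3LYP-D3(BJ)/def2-SVP to ωB97X-D/6-311+G(d,p)//B3LYP-D3(BJ)/def2-SVP, in electronic energy in the gas phase, raises the barrier, counted from the separated molecules, by 8.0 kcal/mol.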